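`Cl[C:3]#[N+:4][O-:8].COC(=O)[C:2](C(F)(F)F)=[O:5]>>COC(=O)[C@:2]1(C(F)(F)F)[O:8][N:4]=[C:3](Cl)[O:5]1`

`Br[C:3]#[N+:4][O-:8].COC(=O)[C:2](C(F)(F)F)=[O:5]>>COC(=O)[C@:2]1(C(F)(F)F)[O:8][N:4]=[C:3](Br)[O:5]1`

One class holds both reactions shown: taken from left to right as drawn, either one is a 1,3-dipolar cycloaddition of a nitrile oxide to a carbonyl group.

One atom separates the two structures: the chloro member has chlorine on C3 where the bromo member has bromine. On the left-hand side of each reaction stand two molecules. One is the nitrile oxide, with C3 triply bonded to N4, and N4, formally positive, bonded to O8, formally negative. The other is the same in both members: a ketone whose carbonyl carbon C2 is joined to O5 by a double bond and carries a trifluoromethyl group and a methyl ester group. On the right-hand side of each reaction stands one molecule, with a ring of five atoms: C2, O8, N4, C3 and O5. This ring has two bonds that the left-hand side lacks, C3-O5 and O8-C2. The triple bond C3-N4 is a double bond there, the double bond O5-C2 is a single bond, and the formal charges on N4 and O8 are gone. The halogen is bonded to C3 on both sides, directly on an atom whose bonds change: on the left it stands on the carbon of the triple bond, on the right on the ring carbon between N4 and O5.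

Structures are not part of the comparison: reactants and products are those optimised at B3LYP-D3(BJ)/def2-SVP for both levels; lower means further towards the negative; at 1.0 kcal/mol or less apart, two reaction energies are too close to call; both reaction energies are defined alike: the difference between the separate, relaxed molecules of the two sides, with the left-hand side subtracted; gas phase and electronic energy are common to the four reaction energies.

At M06-2X/def2-TZVP the reaction energy of the chloro member is -47.1 kcal/mol and that of the bromo member -44.0 kcal/mol; the chloro member's reaction energy is the lower of the two, by 3.1 kcal/mol.

At ωB97M-V/def2-TZVP, -50.1 kcal/mol is computed as the reaction energy of the chloro member, -46.8 kcal/mol as that of the bromo member; the chloro member's reaction energy is the lower of the two, by 3.3 kcal/mol.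

The difference, the bromo member's reaction energy less the chloro member's, is itself a reaction energy: that of a formal exchange, the bromo member's reaction run forwards and the chloro member's run backwards.

Between M06-2X/def2-TZVP and ωB97M-V/def2-TZVP the shifts in reaction energy are -3.0 kcal/mol for the chloro member, -2.8 kcal/mol for the bromo member; with its sign, the difference is +3.1 kcal/mol before and +3.3 kcal/mol after the change, 0.2 kcal/mol apart.

For this class the count runs over 42 pairs, which draw on 42 reactions: 1.2 kcal/mol is the median size of a difference's change, 1.8 kcal/mol that of a reaction energy's shift; in eight pairs out of ten the change is 1.5 kcal/mol or less; 39 pairs can be ranked at M06-2X/def2-TZVP, and at ωB97M-V/def2-TZVP the ranking is unchanged in 39, reversed in none and lost, as too close, in none; this pair was itself counted for the class.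

In the case of one more pair from this class, take the difference as it stands at M06-2X/def2-TZVP and use that value at ωB97M-V/def2-TZVP: eight pairs out of ten stay within 1.5 kcal/mol; of the 39 ranked pairs the ranking survives in 39; a difference changes by 1.2 kcal/mol in the median, a reaction energy on its own shifts by 1.8 kcal/mol: more, though not twice as much; the accuracy of either level is not what these counts test.

For this pair the rule is off by 0.2 kcal/mol, a miss within the 1.5 kcal/mol that covers eight pairs in ten; and the chloro member keeps the lower reaction energy from M06-2X/def2-TZVP to ωB97M-V/def2-TZVP.

How often such an estimate holds was counted on some computed cases of the class; for further cases it may hold less often.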